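`C/[N:9]=[N+:7](\C)[N-:6]C(=O)C(F)(F)F.c1ccc([C:2]#[CH:1])nc1>>C[N:9]1[N:7](C)[N:6](C(=O)C(F)(F)F)[CH:1]=[C:2]1c1ccccn1`

`C/[N:9]=[N+:7](\C)[N-:6]C(=O)C(F)(F)F.COC[C:2]#[CH:1]>>COC[C:2]1=[CH:1][N:6](C(=O)C(F)(F)F)[N:7](C)[N:9]1C`

The two reactions drawn here belong to one class: read from left to right, each is a 1,3-dipolar cycloaddition of an azimine to an alkyne.

The two structures differ at one place, the group on C2: the 2-pyridyl member carries a pyridine ring there, joined through the ring carbon next to the ring nitrogen, and the methoxymethyl member carries a methylene carbon bonded to the oxygen of a methoxy group. The rest of the alkyne is the same in both members: C2 is triply bonded to C1, and C1 is a terminal carbon bearing one hydrogen. The azimine is one and the same molecule in both members. Its chain of three nitrogens runs N9, N7, N6. N9 bears a methyl group and is double-bonded to N7; N7 bears a second methyl group and a formal positive charge; N6 bears a formal negative charge and the trifluoroacetyl group. In both members two new bonds form, N9-C2 and N6-C1. N9-N7 drops to a single bond, and C2-C1 drops to a double bond. No bond breaks as drawn. The changed group sits directly on C2, an atom that gains a bond to N9. Each product is a five-membered ring closed from N9, N7, N6, C1 and C2, neutral as drawn, with the formal charges of the azimine gone.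

Two barriers that lie 1.0 kcal/mol or less apart count as too close to call; the barriers are told in electronic energy, in the gas phase; the zero of both barriers is the separated molecules; both levels are asked on one set of geometries, optimised at B3LYP-D3(BJ)/def2-SVP.

For the 2-pyridyl member the barrier at M06-2X/def2-TZVP is 10.6 kcal/mol, for the methoxymethyl member it is 12.6 kcal/mol: the 2-pyridyl member has the lower one, by 2.0 kcal/mol.

At ωB97M-V/def2-TZVP the barrier is 8.9 kcal/mol for the 2-pyridyl member and 11.1 kcal/mol for the methoxymethyl member, a gap of 2.2 kcal/mol with the 2-pyridyl member as the lower.

The change from M06-2X/def2-TZVP to ωB97M-V/def2-TZVP moves the 2-pyridyl member's barrier by -1.7 kcal/mol and the methoxymethyl member's by -1.5 kcal/mol; the gap, the methoxymethyl member's barrier less the 2-pyridyl member's, goes from +2.0 kcal/mol to +2.2 kcal/mol: a move of 0.2 kcal/mol.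

Taking the counted pairs of the class together, 570 pairs of 377 reactions, a gap moves by 0.4 kcal/mol in the median where a barrier moves by 1.0 kcal/mol (sizes alone), and by 0.8 kcal/mol or less in eight pairs of ten; of the 402 pairs whose gap is called at M06-2X/def2-TZVP, the order is kept at ωB97M-V/def2-TZVP by 358, turned round by none and too close to call for 44; this pair is one of those counted.

Should a further pair of this class come up, the gap at M06-2X/def2-TZVP carries over to ωB97M-V/def2-TZVP as it is, within 0.8 kcal/mol in eight cases of ten; the barriers themselves move at least twice as far: 1.0 kcal/mol in the median against 0.4 kcal/mol; none of these numbers says how accurate either level is.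

With 0.2 kcal/mol, the move of this pair's gap lies within the 0.8 kcal/mol that eight of ten keep; and the order stands: the lower barrier is the 2-pyridyl member's at M06-2X/def2-TZVP and at ωB97M-V/def2-TZVP.

How often such an estimate holds was counted on some computed cases of the class; for further cases it may hold less often.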